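The bonds to be made and broken are named by the labelled atoms of the reaction `CO[B:2](OC)[CH2:6][C:3](c1cccc([N+](=O)[O-])c1)=[O:1]>>CO[B:2](OC)[O:1][C:3](c1cccc([N+](=O)[O-])c1)=[CH2:6]`. On the left stands `CO[B:2]([CH2:6][C:3](=[O:1])c1cccc([N+](=O)[O-])c1)OC`, on the right `[CH2:6]=[C:3]([O:1][B:2](OC)OC)c1cccc([N+](=O)[O-])c1`; the two are isomers, built of the same atoms in a different connection. The step drawn here, read from left to right, is a 1,3-shift of boron from carbon to oxygen in an alpha-boryl ketone. One bond forms, B2-O1, and one breaks, B2-C6. Two further bonds join atoms that stay linked on both sides and change their drawn order: C6-C3 rises to a double bond, and C3-O1 drops to a single bond. In the reactant, B2 carries two methoxy groups and the methylene carbon C6. C6 is bonded to B2, to C3 and to two hydrogens. C3 is the carbonyl carbon, joined to O1 by a double bond and bearing the aryl group, and O1 is bonded to C3 alone. The aryl group is a phenyl ring with a nitro group at the meta position relative to the bond to C3. The four reacting atoms thus form the chain B2, C6, C3, O1, and boron passes from the carbon end of the three-atom unit C6, C3, O1 to its oxygen end. In the product, B2 is bonded to three oxygens: those of the two methoxy groups and O1. O1 now links B2 to C3. C3 still bears the aryl group and is the inner carbon of a terminal alkene, and C6 is its methylene end, with the same two hydrogens. Boron has three bonds on both sides of the reaction: one to carbon and two to oxygen on the left, three to oxygen on the right. No hydrogen changes its place. The methoxy groups stay on boron, and the nitro group stays on the ring. The only formal charges in either structure are those within the nitro group, and they are drawn alike on both sides. Counted from the minimum at the reactant end of the path, the energies are electronic, at B3LYP-D3(BJ)/def2-SVP in the gas phase; how far a bond has come is measured by the share made of its change in Wiberg bond order from end to end of the path. 30.3 kcal/mol is the barrier, -9.3 kcal/mol the reaction energy. The saddle point in numbers: B2-O1 1.60 Å (bond order 0.63) and B2-C6 1.89 Å (bond order 0.50). On the mean the two forming and breaking bonds have come 52% of their way at the saddle point; the 32 steps of its class computed alike show a median of 52%, eight of ten between 50% and 54%: this step lies inside that span. Of these steps the half with a reaction energy of -14.0 kcal/mol or under has its saddle points at a median of 51%, the other half at 52%: within a point of each other: in this class the two halves do not part; this step is of the less downhill half. Its class beside two others computed alike, in the order of their median reaction energies; each gives that median and the median of how far the bonds have come at the saddle points: 39 steps of the kind a gas-phase shift of a hydrogen from oxygen to silicon within the Lewis adduct of a silylene with a single water or alcohol molecule, the second half of the insertion into the O-H bond: -55.9 kcal/mol, 60%; this step's own class, 32 steps: -14.0 kcal/mol, 52%; 34 steps of the kind a sulfoxide syn elimination: +1.1 kcal/mol, 50%. Eight of ten or more of the steps of this step's class keep within 2 points of its median; allow for as much on a next step of the class. At the more reliable ωB97M-V/def2-TZVP the median reaction energy for the sulfoxide syn elimination would be about +10 kcal/mol in place of +1.1 kcal/mol.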